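`[CH3:7][OH:9].CC(=O)OC[C:1](C(F)(F)F)=[O:8]>>[CH2:7]=[O:9].CC(=O)OC[C@@H:1](C(F)(F)F)[OH:8]`

`[CH3:7][OH:9].FC(F)(F)[C:1](C1OCCO1)=[O:8]>>[CH2:7]=[O:9].FC(F)(F)[C@H:1](C1OCCO1)[OH:8]`

As drawn, from left to right, either reaction is an uncatalysed transfer of two hydrogens from an alcohol to a carbonyl group.

The single change between the two structures is the group on C1: an acetoxymethyl group in the acetoxymethyl member, a 1,3-dioxolan-2-yl group in the 1,3-dioxolan-2-yl member. C1 is a reacting atom, so the varied group stands directly on an atom that acquires a new bond. The acetoxymethyl group is a methylene unit bound to the single-bonded oxygen of an acetate ester. The 1,3-dioxolan-2-yl group is a five-membered ring with two oxygens, attached through the carbon between them. Everything else is common to both members. The alcohol is methanol, in which C7 bears H7 and O9 bears H9. The other reactant is a ketone whose carbonyl carbon C1 is double-bonded to O8 and also bears a trifluoromethyl group. The H7-C1 bond forms and the H7-C7 bond breaks. The H9-O8 bond forms and the O9-H9 bond breaks. C7-O9 rises to a double bond, and C1-O8 drops to a single bond. The products are formaldehyde and a secondary alcohol, in which C1 holds the former H7, the hydroxyl group O8-H9, the trifluoromethyl group and the varied group.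

The two barriers have the same kind of zero: the separated molecules; no lower barrier is named where the two lie within 1.0 kcal/mol; one set of geometries, from B3LYP-D3(BJ)/def2-SVP, serves both kinds of energy, and the harmonic frequencies come from there too; the barriers are given at B3LYP-D3(BJ)/def2-SVP, in the gas phase, all of them; for the free energies every molecule counts as an ideal gas at 1 atm and 298.15 K; from two separated molecules a barrier in free energy also counts the free motion that is lost when the two move as one at the saddle point, which the electronic energy leaves out.

The acetoxymethyl member's barrier stands at 15.7 kcal/mol and the 1,3-dioxolan-2-yl member's at 13.8 kcal/mol in electronic energy, a gap of 1.9 kcal/mol with the 1,3-dioxolan-2-yl member as the lower.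

For the acetoxymethyl member the barrier in free energy is 25.7 kcal/mol, for the 1,3-dioxolan-2-yl member it is 23.7 kcal/mol: the two lie 2.0 kcal/mol apart, and the 1,3-dioxolan-2-yl member has the lower barrier.

Going from electronic energy to free energy, the barrier of the acetoxymethyl member moves by +10.0 kcal/mol, that of the 1,3-dioxolan-2-yl member by +9.9 kcal/mol; taken as the 1,3-dioxolan-2-yl member's barrier less the acetoxymethyl member's, the gap is -1.9 kcal/mol in electronic energy and -2.0 kcal/mol in free energy, a move of 0.1 kcal/mol.

Over 251 counted pairs, made of 227 reactions of this class, the sizes of the moves have these medians: 9.8 kcal/mol for a barrier, 0.5 kcal/mol for a gap; for eight of ten gaps the move is 0.9 kcal/mol or less; 135 of the pairs have a gap that is called in electronic energy: in free energy the order is kept in 109 of these, turned round in none and too close to call in 26; the count takes in this pair too.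

As for a further pair of this class, the estimate of the gap in free energy is the gap in electronic energy, to within 0.9 kcal/mol in eight cases of ten; a single barrier is another matter: its median move, 9.8 kcal/mol, is at least twice the gap's, 0.5 kcal/mol; how true the harmonic treatment is lies outside these numbers.

This pair's own move of the gap, 0.1 kcal/mol, lies within the 0.9 kcal/mol that covers eight cases of ten; the pair's order holds: the 1,3-dioxolan-2-yl member has the lower barrier in electronic energy and in free energy.

How often such an estimate holds was counted on some computed cases of the class; for further cases it may hold less often.

With the geometries unchanged, a better level, ωB97M-V/def2-TZVP, gives electronic barriers of 25.4 kcal/mol for the acetoxymethyl member and 23.6 kcal/mol for the 1,3-dioxolan-2-yl member.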